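In `C[Si](C)(C)C[C:7]1=[CH:9][S:8][C@H:3]1C>>C[Si](C)(C)C/[C:7](=[CH:3]\C)[CH:9]=[S:8]`, the bond to be broken is S8-C3 and no bond between separate atoms is made. The ring holds four atoms, C7, C9, S8 and C3. As drawn, C9-C7 drops to a single bond, C7-C3 rises to a double bond and S8-C9 rises to a double bond. C3 carries a methyl group and C7 a trimethylsilylmethyl group, and each group stays on its carbon. The product is an open chain with a carbon-sulfur double bond at one end, and C3, a stereocentre in the ring, ends up as a carbon of the new carbon-carbon double bond, drawn in one defined geometry. As drawn, from left to right, this step is a four-electron ring opening of a 2H-thiete.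

How high is the saddle point between these two structures? Is that height one number, or does it shift with the kind of energy? And where does the path end, measured from its start?

For all that comes next, energies are given in electronic energy at ωB97M-V/def2-TZVP//B3LYP-D3(BJ)/def2-SVP in the gas phase and a barrier is counted from the reactant at its lowest located minimum, unless something else is named. Bare electronic energy is the place to start: the ring opening meets a barrier that comes to 28.3 kcal/mol above the reactant at its lowest located minimum, in electronic energy at ωB97M-V/def2-TZVP//B3LYP-D3(BJ)/def2-SVP in the gas phase. Next along the line stands a barrier that comes to 27.1 kcal/mol above the reactant at its lowest located minimum, in electronic energy with zero-point energy at ωB97M-V/def2-TZVP//B3LYP-D3(BJ)/def2-SVP in the gas phase. Then comes a barrier that comes to 27.0 kcal/mol above the reactant at its lowest located minimum, in enthalpy at ωB97M-V/def2-TZVP//B3LYP-D3(BJ)/def2-SVP in the gas phase. Free energy in its harmonic form gives a barrier that comes to 27.6 kcal/mol above the reactant at its lowest located minimum, in free energy (harmonic, 1 atm) at ωB97M-V/def2-TZVP//B3LYP-D3(BJ)/def2-SVP in the gas phase.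

The treatment of low modes after Grimme places the entropy of each vibration between that of a harmonic oscillator and that of a free rotor, the closer to the rotor the softer the vibration, while zero-point energy and enthalpy stay harmonic. With that treatment, the saddle point stands at a barrier that comes to 27.3 kcal/mol above the reactant at its lowest located minimum, in free energy (low modes after Grimme, 1 atm) at ωB97M-V/def2-TZVP//B3LYP-D3(BJ)/def2-SVP in the gas phase. The standard state is the last setting to turn to, and the harmonic treatment there gives a barrier that comes to 27.6 kcal/mol above the reactant at its lowest located minimum, in free energy (harmonic, 1 M) at ωB97M-V/def2-TZVP//B3LYP-D3(BJ)/def2-SVP in the gas phase. The treatment of low modes after Grimme there gives a barrier that comes to 27.3 kcal/mol above the reactant at its lowest located minimum, in free energy (low modes after Grimme, 1 M) at ωB97M-V/def2-TZVP//B3LYP-D3(BJ)/def2-SVP in the gas phase.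

The step has a reaction energy that comes to -1.4 kcal/mol between the minima at the two ends of the path, in electronic energy at ωB97M-V/def2-TZVP//B3LYP-D3(BJ)/def2-SVP in the gas phase. The path shows a reaction energy that comes to -7.3 kcal/mol between the minima at the two ends of the path, in electronic energy at B3LYP-D3(BJ)/def2-SVP in the gas phase.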